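I look at the drawing first: `[N-:3]=[N+:9]=[O:6].CC(C)C[C:7]1=[CH:8]CCC1>>CC(C)C[C@:7]12CCC[C@H:8]1[N:3]=[N:9][O:6]2`. C7 carries the isobutyl group and two ring neighbours. C8 next to it carries one hydrogen and one ring methylene. The double bond C7-C8 lies in a five-membered ring. In the other molecule, N3 and O6 stand at the two ends, with N9 between them. Two bonds form, O6-C7 and N3-C8. C7-C8 drops to a single bond, and so does O6-N9. A new ring closes through N3, N9, O6, C7 and C8.

The step drawn here, read from left to right, is a 1,3-dipolar cycloaddition of nitrous oxide to an alkene.

The forecaster reasoned that the dipole was a poor one. The forecaster thought it too stable to give or take electron density readily. The forecaster expected the alkyl group on C7 to help only a little. The forecaster expected a barrier well above those of the common dipoles. The forecaster reasoned that trading two pi bonds for two sigma bonds would release energy. The forecaster argued that losing the stable dipole would keep that release in check.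

I need a convention before any energy: unless something else is named, barriers are counted from the separated molecules and given in electronic energy, in the gas phase, at ωB97M-V/def2-TZVP//B3LYP-D3(BJ)/def2-SVP. The calculation finds a 25.9 kcal/mol barrier above the separated molecules, in electronic energy at ωB97M-V/def2-TZVP//B3LYP-D3(BJ)/def2-SVP in the gas phase. The blind forecast of 27.0 kcal/mol for the barrier in electronic energy above the separated molecules at ωB97M-V/def2-TZVP//B3LYP-D3(BJ)/def2-SVP in the gas phase proved 1.1 kcal/mol too high, which counts as a hit.

Now I change the kind of energy and keep the saddle point. I add zero-point energy and reach a 26.9 kcal/mol barrier above the separated molecules, in electronic energy with zero-point energy at ωB97M-V/def2-TZVP//B3LYP-D3(BJ)/def2-SVP in the gas phase. The barrier, counted from the separated molecules, moves by 1.0 kcal/mol when electronic energy with zero-point energy takes the place of electronic energy at B3LYP-D3(BJ)/def2-SVP in the gas phase: the two values count as about the same. Enthalpy comes next, and I write down a 26.1 kcal/mol barrier above the separated molecules, in enthalpy at ωB97M-V/def2-TZVP//B3LYP-D3(BJ)/def2-SVP in the gas phase. The barrier, counted from the separated molecules, moves by 0.2 kcal/mol when enthalpy takes the place of electronic energy at B3LYP-D3(BJ)/def2-SVP in the gas phase: the two values count as about the same. Free energy is the next kind, and I land on a 38.3 kcal/mol barrier above the separated molecules, in free energy (harmonic, 1 atm) at ωB97M-V/def2-TZVP//B3LYP-D3(BJ)/def2-SVP in the gas phase. The barrier, counted from the separated molecules, rises by 12.4 kcal/mol when free energy (harmonic, 1 atm) takes the place of electronic energy at B3LYP-D3(BJ)/def2-SVP in the gas phase. I switch the low modes to the treatment after Grimme and get a 38.4 kcal/mol barrier above the separated molecules, in free energy (low modes after Grimme, 1 atm) at ωB97M-V/def2-TZVP//B3LYP-D3(BJ)/def2-SVP in the gas phase.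

The standard state is the reference concentration at which every dissolved species is counted, the molar scale in place of a fixed gas pressure. I move to that molar scale and read a 36.4 kcal/mol barrier above the separated molecules, in free energy (harmonic, 1 M) at ωB97M-V/def2-TZVP//B3LYP-D3(BJ)/def2-SVP in the gas phase. With the low modes after Grimme, that scale gives a 36.5 kcal/mol barrier above the separated molecules, in free energy (low modes after Grimme, 1 M) at ωB97M-V/def2-TZVP//B3LYP-D3(BJ)/def2-SVP in the gas phase.

Now I keep the geometries and change the method. The barrier in electronic energy above the separated molecules in the gas phase, always with the saddle point and the minima on both sides as optimised at B3LYP-D3(BJ)/def2-SVP, comes to 20.3 kcal/mol at B3LYP-D3(BJ)/def2-SVP, 21.1 kcal/mol at PBE0-D3(BJ)/def2-SVP, 25.0 kcal/mol at ωB97X-D/6-311+G(d,p), 25.0 kcal/mol at ωB97X-D/def2-SVP and 25.9 kcal/mol at ωB97M-V/def2-TZVP. Each shift goes against the geometry's own level. In electronic energy in the gas phase, the change from B3LYP-D3(BJ)/def2-SVP to PBE0-D3(BJ)/def2-SVP//B3LYP-D3(BJ)/def2-SVP moves the barrier, counted from the separated molecules, by 0.8 kcal/mol: the two values count as about the same. In electronic energy in the gas phase, the change from B3LYP-D3(BJ)/def2-SVP to ωB97X-D/def2-SVP//B3LYP-D3(BJ)/def2-SVP raises the barrier, counted from the separated molecules, by 4.7 kcal/mol. In electronic energy in the gas phase, the change from B3LYP-D3(BJ)/def2-SVP to ωB97X-D/6-311+G(d,p)//B3LYP-D3(BJ)/def2-SVP raises the barrier, counted from the separated molecules, by 4.7 kcal/mol.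

Where does the step lead? The step ends with a reaction energy that comes to -12.2 kcal/mol between the minima at the two ends of the path, in electronic energy at ωB97M-V/def2-TZVP//B3LYP-D3(BJ)/def2-SVP in the gas phase. It also carries a reaction energy that comes to -6.0 kcal/mol between the minima at the two ends of the path, in electronic energy at B3LYP-D3(BJ)/def2-SVP in the gas phase. The calculation adds a reaction energy that comes to -16.6 kcal/mol between the separate, relaxed molecules of the two sides, in electronic energy at ωB97M-V/def2-TZVP//B3LYP-D3(BJ)/def2-SVP in the gas phase. The blind forecast of -15.0 kcal/mol for the reaction energy in electronic energy between the separate, relaxed molecules of the two sides at ωB97M-V/def2-TZVP//B3LYP-D3(BJ)/def2-SVP in the gas phase proved 1.6 kcal/mol too high, which counts as a hit.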